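`C[CH:7]=[N+:1]=[N-:3].C[C:2]([N+](=O)[O-])=[CH2:5]`

Notes to self on the ring where the bonds change: at the saddle point the reacting atoms C7, N1, N3, C2 and C5 form a ring of five atoms. The full step is `C[CH:7]=[N+:1]=[N-:3].C[C:2]([N+](=O)[O-])=[CH2:5]>>C[C@@H:7]1[N:1]=[N:3][C@:2](C)([N+](=O)[O-])[CH2:5]1`. One partner is `C[CH:7]=[N+:1]=[N-:3]`, where C7 carries a methyl group and a hydrogen, N1 is drawn with the positive formal charge and N3 with the negative one. The other partner is `C[C:2]([N+](=O)[O-])=[CH2:5]`, where C2 carries a methyl group and the nitro group and C5 is a methylene end.

Reading the drawn structures: C7-C5 forms and N3-C2 forms, two new bonds in the same step. C7-N1 drops to a single bond. C5-C2 drops to a single bond. The product `C[C@@H:7]1[N:1]=[N:3][C@:2](C)([N+](=O)[O-])[CH2:5]1` keeps a nitrogen-nitrogen double bond, and C7 and C2 are both stereocentres in it.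

What is open for me: how high is the barrier for this step, and how does that number differ when other levels are applied to the same structures? What does each level give for the reaction energy?

Convention for these notes: unless something else is named, an energy here is an electronic energy at B3LYP-D3(BJ)/def2-SVP in the gas phase, and a barrier is counted from the separated molecules. The saddle point and the minima on both sides were optimised at that level, and every other level is a single point on those geometries.

At the geometry's own level the calculation finds a barrier in electronic energy above the separated molecules at B3LYP-D3(BJ)/def2-SVP in the gas phase that comes to 1.9 kcal/mol. The product side comes with a -35.5 kcal/mol reaction energy in electronic energy between the separate, relaxed molecules of the two sides at B3LYP-D3(BJ)/def2-SVP in the gas phase.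

Same functional name, next basis set: I note a barrier in electronic energy above the separated molecules at B3LYP-D3(BJ)/def2-TZVP//B3LYP-D3(BJ)/def2-SVP in the gas phase that comes to 4.3 kcal/mol. As for the shift, set against B3LYP-D3(BJ)/def2-SVP, B3LYP-D3(BJ)/def2-TZVP//B3LYP-D3(BJ)/def2-SVP raises the barrier, counted from the separated molecules, by 2.4 kcal/mol, both in electronic energy in the gas phase. The reaction energy entry is a -31.0 kcal/mol reaction energy in electronic energy between the separate, relaxed molecules of the two sides at B3LYP-D3(BJ)/def2-TZVP//B3LYP-D3(BJ)/def2-SVP in the gas phase.

Next name in my list, on the same geometries, brings a barrier in electronic energy above the separated molecules at PBE0-D3(BJ)/def2-TZVP//B3LYP-D3(BJ)/def2-SVP in the gas phase that comes to 3.0 kcal/mol. Set against B3LYP-D3(BJ)/def2-SVP, PBE0-D3(BJ)/def2-TZVP//B3LYP-D3(BJ)/def2-SVP raises the barrier, counted from the separated molecules, by 1.1 kcal/mol, both in electronic energy in the gas phase.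

Then the name after that, with a barrier in electronic energy above the separated molecules at ωB97X-D/def2-TZVP//B3LYP-D3(BJ)/def2-SVP in the gas phase that comes to 7.7 kcal/mol. Set against B3LYP-D3(BJ)/def2-SVP, ωB97X-D/def2-TZVP//B3LYP-D3(BJ)/def2-SVP raises the barrier, counted from the separated molecules, by 5.8 kcal/mol, both in electronic energy in the gas phase.

The remaining two levels share a functional name and differ in basis set. One comes out with a barrier in electronic energy above the separated molecules at M06-2X/6-311+G(d,p)//B3LYP-D3(BJ)/def2-SVP in the gas phase that comes to 3.5 kcal/mol. Set against B3LYP-D3(BJ)/def2-SVP, M06-2X/6-311+G(d,p)//B3LYP-D3(BJ)/def2-SVP raises the barrier, counted from the separated molecules, by 1.6 kcal/mol, both in electronic energy in the gas phase. Its product side shows a -41.3 kcal/mol reaction energy in electronic energy between the separate, relaxed molecules of the two sides at M06-2X/6-311+G(d,p)//B3LYP-D3(BJ)/def2-SVP in the gas phase. The other yields a barrier in electronic energy above the separated molecules at M06-2X/def2-TZVP//B3LYP-D3(BJ)/def2-SVP in the gas phase that comes to 6.2 kcal/mol. Set against B3LYP-D3(BJ)/def2-SVP, M06-2X/def2-TZVP//B3LYP-D3(BJ)/def2-SVP raises the barrier, counted from the separated molecules, by 4.3 kcal/mol, both in electronic energy in the gas phase.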